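Two new bonds have to be made in `COC(=O)[N-:6][N+:7](C)=[CH2:1].c1cc([C:8]#[CH:3])ccn1>>COC(=O)[N:6]1[N:7](C)[CH2:1][C:8](c2ccncc2)=[CH:3]1`: C1-C8 and N6-C3. And what has to go? Nothing is drawn as broken outright: C1-N7 drops to a single bond, and C8-C3, drawn triple on the left, is drawn double on the right.

Read the left side with me. C1 is a methylene end, double-bonded to N7, and N7 carries a methyl group and the formal positive charge. Its neighbour N6 carries the formal negative charge and the methoxycarbonyl group. On the other molecule, C8 bears the pyridine ring and C3 is the terminal alkyne carbon. Now count round the product: N6, N7, C1, C8, C3. That is a five-membered ring.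

The step drawn here, read from left to right, is a 1,3-dipolar cycloaddition of an azomethine imine to an alkyne.

Where do the structures come from? The saddle point and the minima on both sides were optimised at B3LYP-D3(BJ)/def2-SVP, and every other level you meet today is a single point on those structures. Two questions stay open for you. How high is the barrier, and how far does that number differ from level to level?

Before any energy, you need the convention: what follows is electronic energy at B3LYP-D3(BJ)/def2-SVP in the gas phase wherever nothing else is named, with each barrier counted from the separated molecules.

Take the shifts one at a time, starting here. Set against B3LYP-D3(BJ)/def2-SVP, B3LYP/6-31G(d)//B3LYP-D3(BJ)/def2-SVP raises the barrier, counted from the separated molecules, by 8.1 kcal/mol, both in electronic energy in the gas phase. Now the next level. Set against B3LYP-D3(BJ)/def2-SVP, M06-2X/6-311+G(d,p)//B3LYP-D3(BJ)/def2-SVP raises the barrier, counted from the separated molecules, by 3.0 kcal/mol, both in electronic energy in the gas phase. Then you reach a pair of levels that share a functional and differ in basis set. For the first of the pair, set against B3LYP-D3(BJ)/def2-SVP, PBE0-D3(BJ)/def2-SVP//B3LYP-D3(BJ)/def2-SVP lowers the barrier, counted from the separated molecules, by 1.7 kcal/mol, both in electronic energy in the gas phase. For the second, set against B3LYP-D3(BJ)/def2-SVP, PBE0-D3(BJ)/def2-TZVP//B3LYP-D3(BJ)/def2-SVP raises the barrier, counted from the separated molecules, by 1.3 kcal/mol, both in electronic energy in the gas phase. One level remains. Set against B3LYP-D3(BJ)/def2-SVP, ωB97M-V/def2-TZVP//B3LYP-D3(BJ)/def2-SVP raises the barrier, counted from the separated molecules, by 3.5 kcal/mol, both in electronic energy in the gas phase.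

So what are the barriers themselves? Keep the same order in your head. With the saddle point and the minima on both sides kept as optimised at B3LYP-D3(BJ)/def2-SVP, the barrier in electronic energy above the separated molecules in the gas phase comes to 4.5 kcal/mol at B3LYP-D3(BJ)/def2-SVP, 12.6 kcal/mol at B3LYP/6-31G(d), 7.5 kcal/mol at M06-2X/6-311+G(d,p), 2.8 kcal/mol at PBE0-D3(BJ)/def2-SVP, 5.8 kcal/mol at PBE0-D3(BJ)/def2-TZVP and 8.0 kcal/mol at ωB97M-V/def2-TZVP.

Now the reaction energies, from the two reactants to the ring you counted. You begin with a reaction energy in electronic energy between the separate, relaxed molecules of the two sides at B3LYP-D3(BJ)/def2-SVP in the gas phase that comes to -67.0 kcal/mol. Next you meet a reaction energy in electronic energy between the separate, relaxed molecules of the two sides at B3LYP/6-31G(d)//B3LYP-D3(BJ)/def2-SVP in the gas phase that comes to -58.8 kcal/mol. Then comes a reaction energy in electronic energy between the separate, relaxed molecules of the two sides at M06-2X/6-311+G(d,p)//B3LYP-D3(BJ)/def2-SVP in the gas phase that comes to -63.4 kcal/mol. The pair that differ in basis set shows a reaction energy in electronic energy between the separate, relaxed molecules of the two sides at PBE0-D3(BJ)/def2-SVP//B3LYP-D3(BJ)/def2-SVP in the gas phase that comes to -76.3 kcal/mol and a reaction energy in electronic energy between the separate, relaxed molecules of the two sides at PBE0-D3(BJ)/def2-TZVP//B3LYP-D3(BJ)/def2-SVP in the gas phase that comes to -69.0 kcal/mol. You end on a reaction energy in electronic energy between the separate, relaxed molecules of the two sides at ωB97M-V/def2-TZVP//B3LYP-D3(BJ)/def2-SVP in the gas phase that comes to -64.6 kcal/mol.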